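`C[CH:5]1C[C:7]1(N)[CH2:6][C:2](=O)O`

Four carbon atoms, C5, C7, C6 and C2, make up the ring in which the bonds change at the transition state. In the reactant `C[CH:5]1C[C:7]1(N)[CH2:6][C:2](=O)O` these atoms are linked as a chain. C5 is a carbon of the cyclopropane and bears a methyl group. C7 is the neighbouring ring carbon and bears the amino group. C6 is the methylene group attached to C7. C2 is the carbon of the carboxylic acid group. The product `C[CH:5](C[C:7](N)=[CH2:6])[C:2](=O)O` has no three-membered ring. The acid group now stands on C5, and C7 and C6 are the two ends of a double bond with the amino group still on C7. Reading one structure against the other gives the list of changes. C7-C5 breaks, and with it the cyclopropane opens. C6-C2 breaks, which frees the acid carbon from the methylene group. C5-C2 forms, which ties the acid carbon to its new neighbour. C7-C6 rises to a double bond. The acid group thus moves from one end of the three-carbon unit C6, C7, C5 to the other.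

Several things are left open by the drawn structures. Do the two breaking bonds give way in one motion, or one after the other? Where on the path does the transition state lie? How high is the barrier for a shift of a carbon group across such a ring?

Two conventions are needed to follow the path. For the bonds, by bond order is meant the Wiberg bond order in the IAO basis. For the energies, barriers are counted from the minimum at the reactant end of the path; unless something else is named they are given in electronic energy, in the gas phase, at B3LYP-D3(BJ)/def2-SVP.

The place to look at near the reactant end is the cyclopropane bond next to the two bonds of the acid carbon: at 25% of the stretch of the path in which the bonds change the electronic energy at B3LYP-D3(BJ)/def2-SVP in the gas phase is 37.7 kcal/mol above the minimum at the reactant end of the path, with C5-C2 at 2.38 Å (bond order 0.14), C7-C5 at 2.01 Å (0.53), C6-C2 at 1.51 Å (0.95).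

The next matter is the top of the path. According to the calculation, the transition state lies at 48% of the stretch of the path in which the bonds change. The climb to it comes out as a 50.6 kcal/mol barrier in electronic energy above the minimum at the reactant end of the path at B3LYP-D3(BJ)/def2-SVP in the gas phase. A single-point energy on the same geometries yields a 52.3 kcal/mol barrier in electronic energy above the minimum at the reactant end of the path at ωB97M-V/def2-TZVP//B3LYP-D3(BJ)/def2-SVP in the gas phase.

The question of sequence concerns the old bond of the acid carbon and the other two. As for the ring bond, along the path C6-C2 lags behind C7-C5. As for the new bond, along the path C6-C2 lags behind C5-C2.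

What remains to be inspected is the product end, where the acid carbon is to be judged by its distances to C5 and to C6: at 100% of the stretch of the path in which the bonds change the electronic energy at B3LYP-D3(BJ)/def2-SVP in the gas phase is 13.7 kcal/mol above the minimum at the reactant end of the path, with C5-C2 at 1.57 Å (bond order 0.92), C7-C5 at 2.36 Å (0.01), C6-C2 at 2.31 Å (0.11).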